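Let us take the first thought that came on seeing these structures: `C(c1c(C)c2ccc(cc2oc1=O)NC(=O)COc1ccccc1-c1[cH:7][cH:1][c:5](OC)c(F)c1F)C(O)=O.[CH3:2]>>OC(Cc1c(=O)oc2c(ccc(c2)NC(=O)COc2c(C3[CH:7][C@@H:1]([CH3:2])[C:5](OC)=C(F)C=3F)cccc2)c1C)=O`. As drawn, the step is an attack of a small carbon radical on a ring carbon of a six-membered aromatic ring.

The forecaster reasoned that the ring would give up its aromatic stabilisation once C1 turned tetrahedral. That loss should give the step a barrier, and the transition state should come early with a long forming bond.

We can read the drawing for ourselves. C1 carries a hydrogen and stands between C7 and C5, and C5 bears the methoxy group. In the drawn product C1 also bears the methyl carbon C2, and the unpaired electron is drawn on C7. C1-C2 forms, and C1-C7 and C5-C1 each drop to a single bond.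

The forecaster judged that the unpaired electron would spread over C7, C5 and the fluorine-bearing carbon para to C1. The methoxy group on C5 should then give some stabilisation through its oxygen lone pair. The aryl substituent was thought to offer almost no conjugative help, since it would sit at a nodal position. The forecaster reasoned that the methyl radical was close to neutral in polarity, so the ring's groups should shift the barrier only a little from that of a plain arene. The coumarin, amide and acid portions were thought to lie too far away to matter much. The forecaster concluded with one value for the barrier and one for C1-C2 at the transition state.

Now we turn to the calculation. OrbMol v2 (a neural network potential) supplied both geometries and energies. For everything we write down from here, the scale is gas-phase electronic energy, from the separated molecules.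

How high is the climb? The computation gives a barrier of 9.8 kcal/mol. The blind guess of 8.0 kcal/mol for the barrier turned out 1.8 kcal/mol too low. The balance of the whole step comes to a reaction energy of -13.3 kcal/mol, between the separate, relaxed molecules of both sides. The path was traced from a single initial conformer.

Let us put the geometry on the board, beginning with the ring bonds at C1. Here we have C1-C7 at 1.39 Å at the path's start and a C5-C1 distance of 1.39 Å in the path's first minimum. Then come a C1-C7 distance of 1.42 Å in the transition structure and a C5-C1 distance of 1.42 Å at the transition state. The product side has C1-C7 measuring 1.50 Å at the path's end and a C5-C1 distance of 1.50 Å at the product end.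

That leaves the new bond, which comes out with C1-C2 measuring 1.55 Å at the product end and a C1-C2 distance of 2.16 Å at the saddle point. The guess of 2.28 Å for C1-C2 came out 0.12 Å too long. The potential aims to copy ωB97M-V in def2-TZVPD. To agree with DFT on like steps, the energy of the separated reactants was raised by four tenths of a kcal/mol.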